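Question: for the addition of `[CH2:4]=[CH:3][N+](=O)[O-]` to `C[C:7]1=[CH:6][CH:5]=[CH:8]C1`, how does the computed barrier depend on the level of theory at which the energy is evaluated?

Answer. The bonds to be made are C7-C4 and C8-C3, and both are new bonds between the two molecules; nothing is broken outright. Inside the ring of `C[C:7]1=[CH:6][CH:5]=[CH:8]C1`, C7-C6 drops to a single bond, C5-C8 drops to a single bond, and C6-C5 rises to a double bond. In `O=[N+]([O-])[CH:3]=[CH2:4]`, C4-C3 drops to a single bond. C7 bears the methyl group and C3 bears the nitro group, so in the product `C[C@@:7]12C[C@@H:8]([CH:5]=[CH:6]1)[C@@H:3]([N+](=O)[O-])[CH2:4]2` the methyl group stands on a bridgehead carbon and the nitro group on the carbon next to the other bridgehead. At the saddle point the reacting atoms form a ring of six atoms, and its shape is endo.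

The saddle point and the minima on both sides were optimised at B3LYP-D3(BJ)/def2-SVP in the gas phase. Each of the two other levels is a single point on those geometries. Two things are open. What does going from the geometry's own level to each of the other levels do to the barrier? And how high is the barrier at each of them?

A convention for the energies is needed at this point: what follows is electronic energy at B3LYP-D3(BJ)/def2-SVP in the gas phase wherever nothing else is named, with each barrier counted from the separated molecules.

The shifts come before the barriers, taken by basis set. For the single point with the Pople basis set, set against B3LYP-D3(BJ)/def2-SVP, B3LYP-D3(BJ)/6-31G(d)//B3LYP-D3(BJ)/def2-SVP moves the barrier, counted from the separated molecules, by 0.4 kcal/mol, which counts as about the same, both in electronic energy in the gas phase. For the single point with the triple-zeta basis set, set against B3LYP-D3(BJ)/def2-SVP, B3LYP-D3(BJ)/def2-TZVP//B3LYP-D3(BJ)/def2-SVP raises the barrier, counted from the separated molecules, by 4.0 kcal/mol, both in electronic energy in the gas phase.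

Now the barriers themselves, in the same order of levels. The optimisation level itself yields a 4.1 kcal/mol barrier in electronic energy above the separated molecules at B3LYP-D3(BJ)/def2-SVP in the gas phase. The next level has a 3.7 kcal/mol barrier in electronic energy above the separated molecules at B3LYP-D3(BJ)/6-31G(d)//B3LYP-D3(BJ)/def2-SVP in the gas phase. For the remaining level the calculation finds an 8.2 kcal/mol barrier in electronic energy above the separated molecules at B3LYP-D3(BJ)/def2-TZVP//B3LYP-D3(BJ)/def2-SVP in the gas phase.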